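The reaction as drawn is `c1(c([O-])cccc1)C(/C=C/c1no[n+](c1C)[O-:9])=O.[CH2:6](C=C)[Br:8]>>[n+]1(c(c(no1)/C=C/C(c1c([O-])cccc1)=O)C)[O:9][CH2:6]C=C.[Br-:8]`. What sits on the reacting atoms? O9 carries a formal negative charge and is bonded to a ring nitrogen with a formal positive charge, in a five-membered ring. Next to that nitrogen stand the ring oxygen and a ring carbon bearing a methyl group. C6 is a methylene carbon bonded to Br8 and to a vinyl group. The substrate holds a second negatively charged oxygen on its benzene ring, and the drawn product keeps that oxygen unchanged. Between the two sides, O9-C6 forms and C6-Br8 breaks. As drawn, the step is a displacement of halide from an alkyl halide by an anion.

What has to be known here? Drawn structures carry only connectivity, so the geometry comes next. The calculation yields C6-Br8 of length 1.97 Å in the path's first minimum. How far apart are the reacting atoms at the transition state? That structure shows lengths of 1.78 Å for O9-C6 and 2.73 Å for C6-Br8 in the transition structure. Do O9, C6 and Br8 stand in a line there? The computed geometry has O9-C6-Br8 at 164° at the saddle point.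

How much bonding do those lengths stand for? In what follows, charges and Wiberg bond orders are those of GFN2-xTB. The two bonds carry a bond order of 0.51 for O9-C6 at the saddle and a bond order of 0.26 for C6-Br8. Which partner supplies electrons to this exchange? The substrate has given up charge at the transition state, and the allyl bromide has taken up charge at the transition state.

The last open question: how high is this step? For the energy, gas-phase free energy (low modes after Grimme, at 298 K and 1 atm) is meant, counted from the partners' complex, except where stated. OrbMol v2 (a neural network potential) supplied the energies and geometries. The step comes with a barrier that comes to 32.9 kcal/mol. The path was traced from one initial conformer. The potential was fitted to ωB97M-V/def2-TZVPD.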